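`COC(=O)C[C:3]#[N+:1][S-:2].CC(C)(C)[C:7]#[CH:4]`

As drawn, the carbon C3 of `COC(=O)C[C:3]#[N+:1][S-:2]` carries a methylene group, and that methylene leads on to the carbonyl carbon of a methyl ester. The ester group stands one atom away from C3, and the methylene is the sole substituent on that carbon. C3 is joined to N1 by a triple bond in this drawing, and N1 is joined to S2. N1 bears a positive formal charge and S2 a negative one, and S2 carries no substituent, which leaves a three-atom chain with C3 and S2 as its two ends.

The partner molecule is an alkyne, `CC(C)(C)[C:7]#[CH:4]`. Its triple bond joins C7 to C4. C7 carries the tert-butyl group, and C4 carries a single hydrogen.

In the reaction as drawn, the two ends of the chain attach to the two carbons of the triple bond in the same step: C3-C7 forms, and S2-C4 forms. Two new bonds arise, and no atom leaves either molecule. C3-N1 and C7-C4, both triple as drawn in the reactants, are both ring bonds in the drawn product.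

That product is `COC(=O)C[c:3]1[n:1][s:2][cH:4][c:7]1C(C)(C)C`, an isothiazole. Its five-membered ring holds one nitrogen, one sulfur and three carbons. Going round the ring, the atoms run C3, N1, S2, C4, C7 and back to C3, with N1 and S2 still bonded to each other. The methylene and its ester stay on C3, which now stands between N1 and C7. The tert-butyl group stays on C7, on the ring atom next to C3, so the two substituents occupy neighbouring ring positions. The hydrogen stays on C4, which is bonded to S2. The formal charges of the reactant drawing are gone from the product drawing, and the ester group is unchanged throughout.

As drawn, this reaction is a 1,3-dipolar cycloaddition of a nitrile sulfide to an alkyne; a card of that class is counted over 59 such reactions that we have computed ourselves, each with a path that joins its two ends; all of them are computed here along the path that bonds the substituted carbon of the alkyne to the carbon end of the dipole, and vary in the group on the nitrile sulfide's carbon and in the group on the triple bond. Energies are electronic energies at ωB97M-V/def2-TZVP//B3LYP-D3(BJ)/def2-SVP in the gas phase; a barrier counts from the separated molecules. The card's median barrier is 6.8 kcal/mol, and eight of ten of its barriers lie between 5.0 kcal/mol and 13.3 kcal/mol. How far such an estimate carries, the members show: left out in turn and given the median of the others, they are missed by 3.2 kcal/mol on the mean; for 37% of them the estimate lies within two kcal/mol. Made without this reaction, the estimate is 6.8 kcal/mol. Its calculated barrier is 14.8 kcal/mol. This barrier lies over the upper end of the span in which eight of ten of the card's barriers lie. The estimate missed by 8.0 kcal/mol, too low; that is larger than the card's mean error of 3.2 kcal/mol. At the saddle point, for C3-C7 eight of ten of the card's reactions have 2.31 Å to 2.45 Å, the card estimates 2.40 Å, and the calculation gives 2.44 Å; for S2-C4 eight of ten of the card's reactions have 2.55 Å to 2.75 Å, the card estimates 2.65 Å, and the calculation gives 2.65 Å. The saddle point is early, judged by how far the bond changes have come.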